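The forecaster could see the drawn structures, the list of bonds that change, and the method and medium to be used; it could see no computed length, bond order, charge or energy. The reactants are `[H]/N=[C:4](/N)[CH:1]=O` and `N[OH:2]`, the products `[H]/N=[CH:4]\N` and `N[O:2][CH:1]=O`. As drawn, C4 carries the formyl carbon C1 in the reactant and the former H2 in the product. The oxygen O2 carries H2 in the reactant and C1 in the product. Two bonds form, C4-H2 and C1-O2, and two bonds break, O2-H2 and C4-C1. The four reacting atoms close a ring of four atoms at the transition state.

From these structures the forecaster reasoned toward a barrier. It reasoned that a four-membered cyclic arrangement should be costly. It thought that C4 would have no lone pair to receive the hydrogen until its bond to C1 was largely broken, so the forecaster expected a high barrier. Several features should temper that figure, in the forecaster's view. The forecaster judged the formyl carbon to be electrophilic and unhindered. It thought the oxygen would be a better nucleophile for the lone pair on the neighbouring nitrogen. It reasoned that the departing carbon could carry developing negative or carbene-like character, supported by its two nitrogen neighbours. Attraction between the partners was expected to stabilise the transition state as well.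

On the look of the transition state, the forecaster expected the two sides to lie close in energy, and it argued that this balance should place the transition state centrally. For the geometry, the forecaster reasoned that the oxygen should be substantially bound to C1, since attack at the carbonyl group would have to push electron density into the leaving carbon. It therefore expected C1-O2 to be well beyond a finished single bond. It expected C4-C1 to be clearly stretched.

The RGD1 data set reports no path followed from this saddle point at a DFT level; it assigned the saddle point to this reaction with a trained classifier. The saddle point and the energies are the set's: electronic energies at B3LYP-D3/TZVP in the gas phase, each side as the set optimised it, each molecule on its own. Ours, at B3LYP-D3(BJ)/def2-SVP on the set's geometries, are the bond orders (Wiberg, IAO basis) and the IAO charges.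

The geometry comes before the energies. The optimised saddle point has a C1-O2 distance of 1.72 Å at the transition state. For this forming bond, the forecast of 1.75 Å for C1-O2 is 0.03 Å longer than the calculated value and counts as a hit. The breaking carbon-carbon bond appears with a C4-C1 distance of 2.05 Å. The forecast of 1.95 Å for C4-C1 is 0.10 Å shorter than the calculated value and counts as a hit. The hydrogen is placed between its two partners, with an O2-H2 distance of 1.23 Å and a C4-H2 distance of 1.40 Å.

The bond orders describe the same picture in another measure. Among the forming bonds, the bond order of C4-H2 at the transition state, 0.37, is smaller than that of C1-O2, 0.56. Among the breaking bonds, the bond order of O2-H2 at the transition state, 0.38, and that of C4-C1, 0.36, are about the same. Expressed as shares of each bond's change, C4-C1 stands at 63% of its change in bond order at the transition state, and C4-H2 stands at 40% of its change in bond order. The one ranking that the calculation supports is this: C4-C1 is further along than C4-H2 at the transition state. The ring as a whole is characterised by a synchronicity of 0.91 at the transition state, and on average the four forming and breaking bonds stand at 52% of their change in bond order at the transition state. As to where the saddle point stands between the two sides, the blind forecast that the transition state would be central holds: the transition state is central.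

The energies remain. The exchange of bonds comes with a reaction energy of -4.3 kcal/mol. The back reaction faces a 65.0 kcal/mol reverse barrier above the separate products. In the forward direction the calculation gives a 60.7 kcal/mol barrier above the separate reactants. Against this number, the blind forecast of 46.0 kcal/mol for the barrier lies 14.7 kcal/mol under the calculated value.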